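I read the drawing: `Clc1[c:7]c(c(cc1Cc1ccc(cc1)OC)[C@@H]1O[C@H](CO)[C@H]([C@@H]([C@H]1O)O)O)OC[CH:8]=[CH2:2]>>c1c([C@@H]2O[C@@H]([C@H]([C@H](O)[C@H]2O)O)CO)c2OC[CH:8][CH2:2][c:7]2c(c1Cc1ccc(cc1)OC)Cl`. C7 is the radical carbon of the aromatic ring, and it carries no hydrogen. One neighbour of C7 bears the chlorine. The other neighbour bears the oxygen of the allyl group. That oxygen holds a methylene, then C8, then the terminal C2. C8 has one hydrogen and C2 has two. C2 and C8 share a double bond. The carbon beyond the chlorine holds the methoxyphenyl group through a methylene link. The ring carbon on the other side of the oxygen-bearing carbon holds the six-membered ring with the hydroxyl groups.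

Now the changes. C2-C7 forms. C2-C8 falls to a single bond. In the product, C8 carries the radical. The drawing shows a closure of a six-membered ring by an aryl radical onto an allyl group.

I have four questions. How long is the forming bond at the transition state? How much has the double bond stretched there? How large is the barrier? Where does the step end?

I take the double bond now. The reactant structure has C2-C8 of length 1.32 Å at the start of the path. The saddle point shows a C2-C7 distance of 2.37 Å at the saddle, with C2-C8 measuring 1.34 Å at the saddle. The closed ring has C2-C7 measuring 1.51 Å at the path's end and C2-C8 at 1.49 Å at the path's end.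

Now to the energies: gas-phase free energy (Grimme's treatment of low modes, 1 atm and 298 K) is meant, counted from the reactant-side minimum. A neural network potential named OrbMol v2 yielded the coordinates and energies. The step has a 2.8 kcal/mol barrier. It comes with a -41.0 kcal/mol reaction energy, from one end of the path to the other. A single initial conformer underlies the barrier. The potential aims to copy ωB97M-V with def2-TZVPD.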